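The forecaster reasoned first from the drawn step `c1cc2n(cc(c2cc1Cl)[C:4](/[CH:7]=[CH:5]/c1sccc1)=O)Cc1ccc(F)cc1.C[S-:6]>>[C:4](/c1cn(c2ccc(Cl)cc21)Cc1ccc(cc1)F)(=[CH:7]/[C@@H:5]([S:6]C)c1cccs1)[O-]`. The reaction is a conjugate addition of a thiolate to an unsaturated carbonyl compound. The forecaster was given the structures, the changing bonds, the method and the questions, but no number. S6 carries the negative charge in the reactants, and in the product it is bonded to C5. C7-C5 becomes a single bond, C4-C7 rises to a double bond, and the oxygen on C4 ends singly bonded and bears the negative charge in the product.

The forecaster reasoned that the thiolate would be a bare, ready nucleophile in the gas phase, which should keep the intrinsic barrier down. It also expected the anion to nestle against polarized hydrogens on the indole ring, the benzylic methylene and the vinyl carbons. The forecaster thought that some of this stabilization would be given up at the transition state, and it reasoned that the barrier would be raised by that loss. The forecaster judged the substrate to be a not especially strong acceptor. It reasoned that the indole ring would donate electron density into the carbonyl and would weaken the carbonyl's pull on the alkene. The forecaster argued that conjugation of the thiophene ring with the alkene would be lost on addition, and it expected that loss to raise the barrier as well. It thought that the aromatic framework, the chloro and fluoro substituents and the carbonyl oxygen would help accommodate the developing negative charge. The forecaster judged that one figure for the barrier should come out of weighing these effects. The forecaster expected C5-S6 at the saddle to be a long contact well beyond a normal bond length.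

Both geometries and energies were obtained with a neural network potential, OrbMol v2. The potential mimics ωB97M-V with def2-TZVPD. A small network taught on related steps at the potential's target DFT level corrected geometries and energies alike. Energies are gas-phase electronic energy, counted from the two partners' complex. The calculation assigns the addition a 5.3 kcal/mol barrier. The blind guess of 8.0 kcal/mol for the barrier came out 2.7 kcal/mol too high. This step has a reaction energy of 0.8 kcal/mol, between the two end minima. The barrier starts from one conformer and arrangement of the partners, and a lower one is not ruled out.

Charges and Wiberg bond orders are those of GFN2-xTB. The saddle point shows a C5-S6 bond order of 0.35 in the transition state, beside a C7-C5 bond order of 1.45 and a C4-C7 bond order of 1.23. For the new bond itself, the optimised structures give C5-S6 at 1.90 Å in the path's last minimum, set against a C5-S6 distance of 2.43 Å in the transition structure. The guess of 2.45 Å for C5-S6 lay 0.02 Å too long. The saddle point lies below the separated partners.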